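`C[C:8]#[N+:3][CH2-:1].C[C:7]#[C:2]c1ccc(Br)cc1`

Two bonds have to be made in this step, C8-C2 and C1-C7, and the drawing shows none that has to be broken: `C[C:8]#[N+:3][CH2-:1].C[C:7]#[C:2]c1ccc(Br)cc1>>C[C:8]1=[N:3][CH2:1][C:7](C)=[C:2]1c1ccc(Br)cc1`. The step drawn here, read from left to right, is a 1,3-dipolar cycloaddition of a nitrile ylide to an alkyne. In the left-hand partner, `C[C:8]#[N+:3][CH2-:1]`, a chain of three atoms runs from the methylene carbon C1 through N3 to C8, and C8 carries a methyl group. N3 bears a formal positive charge and C1 a formal negative charge; the drawing joins N3 to C8 by a triple bond and to C1 by a single bond. The other partner, `C[C:7]#[C:2]c1ccc(Br)cc1`, has two different ends: C7 carries a methyl group and C2 carries a bromophenyl group, with the bromine para to the alkyne. C2-C7 is a triple bond on the left of the drawing and a double bond on the right, and so is N3-C8. The new bonds tie the two ends of the three-atom chain to the two alkyne carbons, so C1 is joined to C7, the carbon with the methyl group, and C8 is joined to C2, the carbon with the bromophenyl group. The product, `C[C:8]1=[N:3][CH2:1][C:7](C)=[C:2]1c1ccc(Br)cc1`, contains a five-membered ring with one nitrogen atom and has no formal charges. The methyl groups on C8 and C7 and the bromophenyl group on C2 stay in place in the drawing, and C1 becomes the methylene carbon of the ring.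

To follow the atoms along the path, note that unless something else is named, an energy here is an electronic energy at B3LYP-D3(BJ)/def2-SVP in the gas phase, and a barrier is counted from the complex of the two partners. Bond orders are Wiberg bond orders in the IAO basis and charges are IAO charges. The atoms to watch are C8 and C2 on one side and C1 and C7 on the other: at 1% of the stretch of the path in which the bonds change the electronic energy at B3LYP-D3(BJ)/def2-SVP in the gas phase is 9.2 kcal/mol above the complex of the two partners, with C8-C2 at 2.71 Å (bond order 0.05), C1-C7 at 2.84 Å (0.06). Where does the transition state lie? The transition state lies at 28% of the stretch of the path in which the bonds change. How high does it stand? The calculation finds a barrier in electronic energy above the complex of the two partners at B3LYP-D3(BJ)/def2-SVP in the gas phase that comes to 12.5 kcal/mol. Beside it stands a barrier in electronic energy above the complex of the two partners at ωB97M-V/def2-TZVP//B3LYP-D3(BJ)/def2-SVP in the gas phase that comes to 13.8 kcal/mol. How far have the two forming bonds come at that point? The two forming bonds have made 18% of their change in bond order at the transition state, on average: by that measure (under 40% early, over 60% late) it is early; where it lies on the way, in per cent of the stretch, is another measure. The same pairs, C8 with C2 and C1 with C7, come next: at 51% of the stretch of the path in which the bonds change the electronic energy at B3LYP-D3(BJ)/def2-SVP in the gas phase is 3.1 kcal/mol above the complex of the two partners, with C8-C2 at 2.24 Å (bond order 0.43), C1-C7 at 2.11 Å (0.56). At 51% of that stretch the path is not yet at its end: the energy there lies 86.6 kcal/mol above the minimum at the product end of the path. The calculation gives a -83.5 kcal/mol reaction energy in electronic energy between the minima at the two ends of the path at B3LYP-D3(BJ)/def2-SVP in the gas phase.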